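In the reactant `[H]/N=[C:7](/C)[C:9](C)(C)[C:8](N)=[O:2]` the quaternary carbon C9 carries two methyl groups and joins two functional carbons. One is C7, which bears an imine nitrogen and a methyl group. The other is C8, the carbon of a primary amide, with an amino group and the double bond to O2. In the product `[H]/N=[C:7](/C)[O:2][C:8](N)=[C:9](C)C` the atom C7 sits on O2. Read off the drawings, C9-C7 breaks and C7-O2 forms. C9-C8 rises to a double bond, and C8-O2 drops to a single bond. The group around C7 thus moves from one end of the unit C9, C8, O2 to the other end, and the reacting atoms form a ring of four atoms at the transition state.

What would one expect from these structures alone? The forecaster reasoned that C7 would have to be partly bonded to both of its partners inside that ring. It thought that orbital overlap across such a ring should be poor, so that the barrier should be very high. The forecaster argued that the amino group on C8 could make O2 a readier partner, and that the imine could make C7 readier to accept it. It reasoned that these effects would soften the penalty of the ring but would leave it in place. The forecaster judged that cleaving the carbon-carbon bond would be the hard part of the step. It expected the geometry to open before O2 could reach C7, so that C9-C7 should change before C7-O2. The transition state was expected to be central, and the whole shift was expected to run in one stage through one transition state.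

Two conventions come before the numbers. For the energies, unless something else is named, an energy here is an electronic energy at B3LYP-D3(BJ)/def2-SVP in the gas phase, and a barrier is counted from the minimum at the reactant end of the path. For the bonds, the bond orders are of Wiberg's kind, in the IAO basis.

The path is followed from the reactant end, and the two things to look at are the distance from O2 to C7 and the bond that still ties C7 to C9. 2% into the stretch of the path in which the bonds change, the electronic energy at B3LYP-D3(BJ)/def2-SVP in the gas phase stands at 23.0 kcal/mol above the minimum at the reactant end of the path; C7-O2 is 2.26 Å long (bond order 0.04), C9-C7 is 1.70 Å long (0.86).

Where does the top of the path lie? The transition state comes at 49% of the stretch of the path in which the bonds change. On its position, the blind forecast that the transition state would be central holds: judged by how far the bond changes have come, the transition state is central. The climb to this point is a barrier in electronic energy above the minimum at the reactant end of the path at B3LYP-D3(BJ)/def2-SVP in the gas phase that comes to 61.3 kcal/mol. A second level on the same geometry yields a barrier in electronic energy above the minimum at the reactant end of the path at ωB97M-V/def2-TZVP//B3LYP-D3(BJ)/def2-SVP in the gas phase that comes to 65.4 kcal/mol. Concerning the height, the blind forecast of 52.0 kcal/mol for the barrier in electronic energy above the minimum at the reactant end of the path at B3LYP-D3(BJ)/def2-SVP in the gas phase was 9.3 kcal/mol too low.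

Do the two bonds at C7 change one by one? C9-C7 is half changed at 42% of the stretch of the path in which the bonds change, and C7-O2 is half changed at 50% of that stretch. As to the sequence, the blind forecast that C9-C7 would change before C7-O2 along the path has the numbers leaning for it: they put C9-C7 ahead, though not by enough on every measure for a firm call.

Beyond the top, the same two contacts of C7 are the ones to inspect again, now on the product side. 77% into the stretch of the path in which the bonds change, the electronic energy at B3LYP-D3(BJ)/def2-SVP in the gas phase stands at 46.8 kcal/mol above the minimum at the reactant end of the path; C7-O2 is 1.47 Å long (bond order 0.86), C9-C7 is 2.41 Å long (0.08).

What remains is the number of stages. The blind forecast that the path would run in one stage holds: the path has a single stage.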